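Question: how far along its path does the saddle point of this step lie, and where does that place the step among others of its class?

At the reactant end of the path, before any bond has started to change, two separate molecules are present. The reaction as drawn is `C=CC[N+:3](=[CH2:9])[O-:2].C[C:6]([N+](=O)[O-])=[CH2:1]>>C=CC[N:3]1[CH2:9][CH2:1][C@:6](C)([N+](=O)[O-])[O:2]1`. As drawn, from left to right, this step is a 1,3-dipolar cycloaddition of a nitrone to an alkene.

The nitrone is `C=CC[N+:3](=[CH2:9])[O-:2]`. Its central atom, N3, carries a formal positive charge and is bonded to O2, which carries a formal negative charge, to the methylene carbon C9 through a double bond, and to an allyl group. The carbon-carbon double bond of the allyl group is not among the reacting atoms, and the product shows it as drawn in the nitrone.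

The alkene is `C[C:6]([N+](=O)[O-])=[CH2:1]`. Its double bond joins C1, a methylene end bearing two hydrogens, to C6, which bears a methyl group and a nitro group. Both of these groups sit directly on a reacting atom, and the nitro group is drawn alike on both sides of the arrow.

Reading across the arrow, two bonds form. C9-C1 forms between the two methylene carbons. O2-C6 forms between the oxygen of the nitrone and the carbon that bears the methyl and nitro groups. Nothing breaks as drawn. C9-N3 drops to a single bond, and C1-C6 drops to a single bond. N3-O2 is drawn as a single bond on both sides of the arrow, while N3 and O2 have no formal charge in the product.

The product is `C=CC[N:3]1[CH2:9][CH2:1][C@:6](C)([N+](=O)[O-])[O:2]1`. It holds a ring of five atoms, running N3, C9, C1, C6, O2 and back to N3. In this ring N3 keeps the allyl group, and C6 is bonded to O2, C1, the methyl group and the nitro group, with a defined configuration as drawn.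

At the saddle point the reacting atoms form a ring of five atoms, and the arrangement is exo.

How far a bond has come means the share that it has made of its change in Wiberg bond order between the path's two ends; energies are electronic, at B3LYP-D3(BJ)/def2-SVP, in the gas phase, counted from the complex of the two partners. 9.4 kcal/mol is the barrier, -26.4 kcal/mol the reaction energy. The saddle point has C9-C1 at 2.07 Å (bond order 0.45) and O2-C6 at 2.24 Å (bond order 0.26). 34%: so far, on the mean, the two forming bonds have come at the saddle point; over 415 steps of the class, computed alike, the median is 39%, and the middle eight tenths run from 30% to 42%: this step lies inside that span. These steps split at their median reaction energy, -20.9 kcal/mol: the more downhill half has its saddle points at a median of 37%, the other half at 41%: in this class the bonds have come less far at the saddle points of the more downhill steps; this step is of the more downhill half. Three classes, computed alike and ordered by their median reaction energies, each with that median and, behind it, the median of how far the bonds have come at its saddle points: 165 steps of the kind a Curtius rearrangement: -47.7 kcal/mol, 35%; this step's own class, 415 steps: -20.9 kcal/mol, 39%; 74 steps of the kind a loss of dinitrogen from a 2,5-disubstituted tetrazole to a nitrile imine: +20.4 kcal/mol, 68%. Eight of ten or more of the steps of this step's class keep within 9 points of its median; allow for as much on a next step of the class; less far the more downhill that next step is. At the more reliable ωB97M-V/def2-TZVP the median reaction energy for the Curtius rearrangement would be about -56 kcal/mol in place of -47.7 kcal/mol.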